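A: Start with what the forecaster could see. It had the drawn structures, the labels, the bonds that change, the level of theory and the medium. It had no energy, no length and no bond order from any calculation.

B: And the structures themselves?

A: The reactant is `CC(C)(C)[C@@H:1]1[O:6][O:3][O:4][C@H:2]1C`, a five-membered ring of two carbons and three oxygens. C1 bears the tert-butyl group and is joined to O6. C2 bears the methyl group and is joined to O4. O3 sits between O6 and O4.

B: So the ring has to open in two places.

A: Yes. C2-C1 breaks and O3-O6 breaks. That leaves `CC(C)(C)[CH:1]=[O:6]`, which keeps C1 and O6, and `C/[CH:2]=[O+:4]/[O-:3]`, which keeps C2, O4 and O3.

B: How did the forecaster argue from there?

A: The forecaster reasoned that the link between the two oxygens is the weakest one in the ring. It expected that bond to be well extended at the saddle point. The carbon-carbon bond should, in the forecaster's view, be only partly stretched there.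

B: And the height of the barrier?

A: The forecaster thought that a weak peroxide link and a ring eager to open would keep the cost down. It also reasoned that making the methyl-bearing carbon the carbonyl oxide carbon should be the electronically poorer choice of the two.

B: Where did it put the transition state on the way from ring to fragments?

A: The forecaster argued that one bond would be largely gone and that the other would only have started. It assumed an energy release as well. From those points it concluded that the saddle point should be central.

B: Then the geometry. What does the ring look like before anything moves?

A: The optimised ring has a C2-C1 distance of 1.56 Å at the reactant end of the path and an O3-O6 distance of 1.45 Å.

B: And the carbon-carbon bond at the saddle point?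

A: There the calculation finds a C2-C1 distance of 1.93 Å at the transition state. For this bond, the forecast of 1.85 Å for C2-C1 was 0.08 Å too short, which counts as a hit.

B: The oxygen pair next.

A: The same structure shows an O3-O6 distance of 2.03 Å. The forecast of 2.15 Å for O3-O6 was 0.12 Å too long, which counts as a hit.

B: Is it a proper saddle point, and what moves in it?

A: It carries a single imaginary frequency of 468i cm-1. Within that mode, C2-C1 makes up 77% of the stretching of the two breaking bonds in the imaginary mode, and O3-O6 makes up 23% of the stretching of the two breaking bonds in the imaginary mode.

B: Lengths are one measure. What do the bond orders say? Tell me how they are defined.

A: A word on definitions: the charges are IAO charges and the bond orders are of Wiberg's kind, in the IAO basis, at B3LYP-D3(BJ)/def2-SVP. With those, the bond order of C2-C1 at the transition state, 0.51, is larger than that of O3-O6, 0.36.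

B: How far is each bond along its own change?

A: In the computed bond orders, C2-C1 has made 46% of its change in bond order at the transition state, and O3-O6 has made 62% of its change in bond order. As a plain statement, at the transition state, O3-O6 is further along than C2-C1.

B: What of the two bonds that stay but change their order?

A: The saddle point has a C2-O4 bond order of 1.17 at the transition state and an O6-C1 bond order of 1.46.

B: Do the oxygen charges move?

A: The ring starts with O3 with a charge of -0.06 e at the reactant end of the path and O6 with a charge of -0.22 e. At the saddle point the calculation has O3 with a charge of -0.21 e at the transition state and O6 with a charge of -0.35 e.

B: Does the path pause anywhere?

A: On that, along the path the bonds change in one stage.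

B: And the overall position of the saddle point?

A: On average the two breaking bonds stand at 54% of their change in bond order at the transition state. Regarding its place on the path, the blind forecast that the transition state would be central holds: the transition state is central.

B: Now energies. Under which convention?

A: The convention is this: unless something else is named, an energy here is an electronic energy at ωB97M-V/def2-TZVP on geometries from B3LYP-D3(BJ)/def2-SVP in the gas phase, and a barrier is counted from the minimum at the reactant end of the path.

B: What lies between the two ends?

A: The fragmentation comes with a reaction energy of -4.7 kcal/mol in electronic energy between the minima at the two ends of the path at ωB97M-V/def2-TZVP//B3LYP-D3(BJ)/def2-SVP in the gas phase.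

B: And the climb?

A: The ring faces a barrier in electronic energy above the minimum at the reactant end of the path at ωB97M-V/def2-TZVP//B3LYP-D3(BJ)/def2-SVP in the gas phase that comes to 27.5 kcal/mol. Set beside that number, the blind forecast of 16.0 kcal/mol for the barrier in electronic energy above the minimum at the reactant end of the path at ωB97M-V/def2-TZVP//B3LYP-D3(BJ)/def2-SVP in the gas phase was 11.5 kcal/mol too low. ωB97M-V/def2-TZVP puts the barriers of this class too high, and here B3LYP-D3(BJ)/def2-SVP happens to be the better guide: in the gas phase it gives this step an electronic barrier of 17.6 kcal/mol above the minimum at the reactant end of the path.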